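Note to self on this one. In `O=CC[Se:3]CC=O.C1CC1[C:5](=[O:1])[O:6][OH:9]>>O=CC[Se:3](CC=O)=[O:9].C1CC1[C:5]([OH:1])=[O:6]`, Se3-O9 and H9-O1 have to form, and O9-H9 and O9-O6 have to break. Se3 starts with two carbon neighbours, each a methylene carrying an aldehyde group, and ends with O9 as a third neighbour. In the other molecule, C5 carries a cyclopropane ring, O1 as a doubly bound oxygen, and O6, and O6 is bonded to O9, which holds H9. O9 passes to Se3 and H9 passes to O1. C5-O1 drops to a single bond and O6-C5 rises to a double bond. The three-membered ring and both aldehyde groups are drawn alike on the two sides.

The step drawn here, read from left to right, is an oxidation of a selenide to the selenoxide by a peracid.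

The saddle point and the minima on both sides were optimised at B3LYP-D3(BJ)/def2-SVP in the gas phase, and every other level here is a single point on those geometries. Two things are open. What does going from the geometry's own level to each other level do to the barrier? How high does the saddle point then stand above the separated molecules at each level?

What follows is electronic energy at B3LYP-D3(BJ)/def2-SVP in the gas phase, with each barrier counted from the separated molecules, wherever nothing else is named. Shifts go ahead of the barriers, one level after another, and the dispersion term is the place to start. At B3LYP-D3(BJ)/def2-SVP, in electronic energy, the D3(BJ) dispersion term lowers the barrier, counted from the separated molecules, by 3.2 kcal/mol. Next in line is a change of functional and of basis set in one move. With B3LYP-D3(BJ)/def2-SVP as the reference, PBE0-D3(BJ)/def2-TZVP//B3LYP-D3(BJ)/def2-SVP gives a barrier, counted from the separated molecules, that is 5.4 kcal/mol higher, in electronic energy in the gas phase. One more functional comes next, back on the original basis set. With B3LYP-D3(BJ)/def2-SVP as the reference, ωB97X-D/def2-SVP//B3LYP-D3(BJ)/def2-SVP gives a barrier, counted from the separated molecules, that is 9.5 kcal/mol higher, in electronic energy in the gas phase.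

Now the barriers themselves, in the same order of levels, with the geometry's own level at the head. The barrier in electronic energy above the separated molecules in the gas phase, always with the saddle point and the minima on both sides as optimised at B3LYP-D3(BJ)/def2-SVP, comes to 6.5 kcal/mol at B3LYP-D3(BJ)/def2-SVP, 9.7 kcal/mol at B3LYP/def2-SVP, 11.9 kcal/mol at PBE0-D3(BJ)/def2-TZVP and 16.0 kcal/mol at ωB97X-D/def2-SVP.

Now the two ends of the path, with separate molecules on each side. What does each level make of the reaction energy? The geometry's own level has a reaction energy that comes to -19.6 kcal/mol in electronic energy between the separate, relaxed molecules of the two sides at B3LYP-D3(BJ)/def2-SVP in the gas phase. Next in the same order stands a reaction energy that comes to -19.5 kcal/mol in electronic energy between the separate, relaxed molecules of the two sides at B3LYP/def2-SVP//B3LYP-D3(BJ)/def2-SVP in the gas phase. Then comes a reaction energy that comes to -25.5 kcal/mol in electronic energy between the separate, relaxed molecules of the two sides at PBE0-D3(BJ)/def2-TZVP//B3LYP-D3(BJ)/def2-SVP in the gas phase. The list ends with a reaction energy that comes to -19.8 kcal/mol in electronic energy between the separate, relaxed molecules of the two sides at ωB97X-D/def2-SVP//B3LYP-D3(BJ)/def2-SVP in the gas phase.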